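`CO[C@@H:8]1[C:1](=O)[CH:3]=[C:6]1O[Si](C)(C)C>>CO/[CH:8]=[C:6](/O[Si](C)(C)C)[CH:3]=[C:1]=O`

`CO[C@H:8]1[C:1](=O)[CH:3]=[C:6]1OC(C)(C)C>>CO/[CH:8]=[C:6](/OC(C)(C)C)[CH:3]=[C:1]=O`

One class holds both reactions shown: taken from left to right as drawn, either one is an electrocyclic ring opening of a cyclobutenone to a vinylketene.

The group on C6 is the one change between the two reactions: a trimethylsiloxy group in the trimethylsiloxy member, a tert-butoxy group in the tert-butoxy member. On the left-hand side of each reaction stands a cyclobutenone, a four-membered ring of carbon atoms. Its atoms run C1, C3, C6, C8 and back to C1. C1 is the carbonyl carbon, C3 and C6 share the ring double bond, and C8 carries a methoxy group and a hydrogen. On the right-hand side stands an open-chain vinylketene, with the carbon atoms in the sequence C8, C6, C3, C1. The C1-C8 bond is lost. C1-C3 rises to a double bond, and C1 is now the ketene carbon. C6-C8 rises to a double bond, and C3-C6 drops to a single bond. In both members the varied group is joined through its oxygen to C6, on each side of the arrow. C6 is itself an atom whose bonds change, an end of both C3-C6 and C6-C8. C8, an end of C1-C8, is next to C6, and C1 is two bonds from C6.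

Both reaction energies are defined alike: the difference between the reactant and the product, each at its lowest located minimum, with the left-hand side subtracted; gas phase and electronic energy are common to the four reaction energies; a difference of 1.0 kcal/mol or less is too close to call; above that, the lower reaction energy is the more negative or less positive one; reactants and products keep the structures optimised at B3LYP-D3(BJ)/def2-SVP, at whichever level their energy is computed. The trimethylsiloxy member's reaction energy at B3LYP-D3(BJ)/def2-SVP amounts to 3.7 kcal/mol, the tert-butoxy member's to 4.1 kcal/mol; neither is named as the lower, since 0.4 kcal/mol is too close to call. At B3LYP-D3(BJ)/def2-TZVP the trimethylsiloxy member shows a reaction energy of 0.9 kcal/mol, the tert-butoxy member one of 2.2 kcal/mol; the two differ by 1.3 kcal/mol, with the trimethylsiloxy member the lower. The difference, the tert-butoxy member's reaction energy less the trimethylsiloxy member's, is itself a reaction energy: that of a formal exchange, the tert-butoxy member's reaction run forwards and the trimethylsiloxy member's run backwards. The step from B3LYP-D3(BJ)/def2-SVP to B3LYP-D3(BJ)/def2-TZVP changes the reaction energy of the trimethylsiloxy member by -2.8 kcal/mol and that of the tert-butoxy member by -1.9 kcal/mol; the difference was +0.4 kcal/mol and becomes +1.3 kcal/mol: a change of 0.9 kcal/mol. Within the class (350 counted pairs from 307 reactions), one reaction energy shifts by 1.9 kcal/mol and a pair's difference by 0.7 kcal/mol (median sizes); in eight pairs out of ten the difference changes by 1.4 kcal/mol at most; a lower member can be named at B3LYP-D3(BJ)/def2-SVP in 259 pairs: at B3LYP-D3(BJ)/def2-TZVP the same member is lower in 220, the other in none, and the call is too close in 39; this pair is one of the pairs counted for the class. Given a further pair from this class, take the difference at B3LYP-D3(BJ)/def2-TZVP to be its value at B3LYP-D3(BJ)/def2-SVP: within 1.4 kcal/mol of that value eight times out of ten; in 220 of the 259 ranked pairs the lower member stays the same; for a single reaction energy the median shift is 1.9 kcal/mol: at least twice a difference's 0.7 kcal/mol; agreement between the two settings is counted; the accuracy of either level is a separate matter. This pair's own difference changes by 0.9 kcal/mol between the two settings, within the rule's 1.4 kcal/mol; at B3LYP-D3(BJ)/def2-SVP no lower member can be named, while at B3LYP-D3(BJ)/def2-TZVP the trimethylsiloxy member lies lower.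

How often such an estimate holds was counted on some computed cases of the class; for further cases it may hold less often.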